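Bonds to make and break in `C[C@H](c1ccccc1Cl)[CH:1]=[O+:6][BH-:3](C)C>>C[C@H](c1ccccc1Cl)[CH2:1][O:6][B:3](C)C`: H3-C1 has to form and B3-H3 has to break.

The step drawn here, read from left to right, is a hydride shift from boron to carbon in the Lewis adduct of a borane and a carbonyl compound.

Now the left-hand structure, atom by atom. B3 has four neighbours: two methyl groups, H3 and O6. It is drawn with a formal negative charge. O6 is bonded to both B3 and C1, carries the formal positive charge and is drawn with a double bond to C1. C1 is the carbonyl carbon of the adduct, and its neighbours are O6, one hydrogen of its own and a side-chain carbon.

That side-chain carbon is a stereocentre directly next to C1. It carries a methyl group, a hydrogen and a benzene ring. The ring has a chlorine on the carbon ortho to the point of attachment. The stereocentre is written the same way on both sides of the arrow, and none of its bonds changes in this step.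

The right-hand structure is one neutral molecule with no formal charges. B3 now has three neighbours: its two methyl groups and O6. C1 holds the former H3 beside its own hydrogen, which makes it a methylene end between O6 and the stereocentre. C1-O6 drops to a single bond. B3-O6 is drawn as a single bond on both sides of the arrow.

Keeping track of H3: B3 and C1 are both bonded to O6, so H3 goes from one neighbour of O6 to the other. Nothing leaves the molecule and nothing joins it, so the atoms on the two sides are the same. One bond forms, one bond breaks, and both belong to H3. The two methyl groups on B3 stay on B3, and the chlorine stays on its ring carbon.

A bond's progress is the share made of its change in Wiberg bond order from end to end of the path; the energies, electronic, in the gas phase, at B3LYP-D3(BJ)/def2-SVP, count from the minimum at the reactant end of the path.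

The barrier comes to 9.1 kcal/mol, the reaction energy to -51.0 kcal/mol.

At the saddle point H3-C1 measures 1.89 Å (bond order 0.12) and B3-H3 measures 1.26 Å (bond order 0.78).

The 85 steps of its class, computed alike, have a median of 10% for how far the two forming and breaking bonds have come at the saddle point, and eight of ten lie between 4% and 14%; here it is 15% on the mean: this step lies at the upper edge of that span, within a point of its end.

Up to a reaction energy of -37.5 kcal/mol, their median, these steps make up the more downhill half, with saddle points at a median of 12%; the other half at 10%: 2 points apart, the more downhill half the further along, but step by step the tie is weak (a correlation of -0.16 between reaction energy and progress; short of -0.50): in this class the two halves do not part clearly; this step is of the more downhill half.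

Three classes computed alike, in the order of their median reaction energies, each with that median and with the median of how far the bonds have come at its saddle points: this step's class, 85 steps: -37.5 kcal/mol, 10%; a transfer of two hydrogens from an amine borane to an imine, 53 steps: -19.8 kcal/mol, 38%; a cheletropic loss of carbon monoxide from a cyclic ketone to a diene, 382 steps: +28.9 kcal/mol, 58%.

A next step of this step's class has 6 points to allow for around the class's median: eight of ten or more of its steps keep within that.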